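`O=[C:8]1[CH2:2][CH:6]=[CH:5][C@H:7](C2CCCC2)[O:1]1>>O=[C:8]=[O:1].C1CCC(/[CH:7]=[CH:5]/[CH:6]=[CH2:2])C1`

`O=C(C(F)(F)F)[C@H:7]1[CH:5]=[CH:6][CH2:2][C:8](=O)[O:1]1>>O=[C:8]=[O:1].O=C(C(F)(F)F)/[CH:7]=[CH:5]/[CH:6]=[CH2:2]`

One class holds both reactions shown: taken from left to right as drawn, either one is a retro-hetero-Diels-Alder loss of carbon dioxide from a 3,6-dihydro-2-pyranone to a diene.

The cyclopentyl member and the trifluoroacetyl member share one ring on the left-hand side: six atoms, running O1, C8, C2, C6, C5, C7 and back to O1, with a carbonyl oxygen on C8. Each right-hand side holds two separate molecules: carbon dioxide, made up of C8, O1 and that carbonyl oxygen, and an open-chain diene with the carbon chain C2, C6, C5, C7. For both members, C2-C8 and C7-O1 are gone on the right-hand side. C2-C6, C5-C7 and O1-C8 are single bonds on the left-hand side and double bonds on the right-hand side. C6-C5 is a double bond on the left-hand side and a single bond on the right-hand side. The one group that is changed stands on C7: in the cyclopentyl member a five-membered carbon ring, attached through one of its ring carbons, and in the trifluoroacetyl member a trifluoroacetyl group, attached through its carbonyl carbon. On the left-hand side this group sits on the ring carbon that carries O1. On the right-hand side it sits on C7 at the end of the diene, and C7 is an atom whose bonds change.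

Gas phase and electronic energy are common to the four reaction energies; either member's reaction energy is a difference between the separate, relaxed molecules of the two sides: right-hand side less left-hand side; a difference of 1.0 kcal/mol or less is too close to call; above that, the lower reaction energy is the more negative or less positive one; the four numbers rest on the structures optimised at B3LYP-D3(BJ)/def2-SVP. At M06-2X/def2-TZVP, 3.2 kcal/mol is computed as the reaction energy of the cyclopentyl member, -5.1 kcal/mol as that of the trifluoroacetyl member, so that the trifluoroacetyl member lies 8.3 kcal/mol lower. At ωB97M-V/def2-TZVP the cyclopentyl member shows a reaction energy of 3.7 kcal/mol, the trifluoroacetyl member one of -4.5 kcal/mol: the trifluoroacetyl member is lower in reaction energy by 8.2 kcal/mol. The difference, the trifluoroacetyl member's reaction energy less the cyclopentyl member's, is itself a reaction energy: that of a formal exchange, the trifluoroacetyl member's reaction run forwards and the cyclopentyl member's run backwards. From M06-2X/def2-TZVP to ωB97M-V/def2-TZVP, +0.5 kcal/mol is the shift of the cyclopentyl member's reaction energy and +0.6 kcal/mol that of the trifluoroacetyl member's; that takes the difference from -8.3 kcal/mol to -8.2 kcal/mol: a change of 0.1 kcal/mol. The count for this class covers 387 pairs built from 306 reactions: the median sizes are 0.3 kcal/mol for the shift of a reaction energy and 0.3 kcal/mol for the change of a difference; in eight pairs out of ten the change stays at 0.6 kcal/mol or less; ranking is possible at M06-2X/def2-TZVP for 272 pairs: at ωB97M-V/def2-TZVP the ranking comes out the same in 255, opposite in none, too close to call in 17; that count includes this pair. On a further pair from this class, the difference at M06-2X/def2-TZVP is kept as the estimate at ωB97M-V/def2-TZVP, with 0.6 kcal/mol either way covering eight cases out of ten; in 255 of the 272 ranked pairs the lower member stays the same; here the difference is no steadier than a single reaction energy, whose median shift is 0.3 kcal/mol against 0.3 kcal/mol; agreement between the two settings is counted; the accuracy of either level is a separate matter. Carried over unchanged, this pair's difference would be off by 0.1 kcal/mol, within the 0.6 kcal/mol allowed; the trifluoroacetyl member stays the lower member, at M06-2X/def2-TZVP and at ωB97M-V/def2-TZVP.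

How often such an estimate holds was counted on some computed cases of the class; for further cases it may hold less often.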